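Both reactions start from the same molecule, `CC(=O)[N-:9]/[N+:5](C)=[N:3]/C`, and in both its chain of three nitrogens meets a carbon-carbon triple bond. N5 carries the positive charge and N9, which also bears the acetyl group, the negative one. N3 is doubly bonded to N5. The reaction of the cyanomethyl member is drawn as `CC(=O)[N-:9]/[N+:5](C)=[N:3]/C.N#CC[C:8]#[CH:1]>>CC(=O)[N:9]1[N:5](C)[N:3](C)[CH:1]=[C:8]1CC#N`. N3-C1 forms and N9-C8 forms, and a five-membered ring closes through N9, N5, N3, C1 and C8.

What has been changed? The group on C8: methyl in `[CH:1]#[C:8]C`, cyanomethyl in `[CH:1]#[C:8]CC#N`. C8 is a reacting atom, and the group sits directly on it. The cyano group stands on the methylene carbon attached to C8. C1, at the other end of the triple bond, carries hydrogen in both partners.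

What does this group do to the barrier? For the energies here, here the level is ωB97M-V/def2-TZVP//B3LYP-D3(BJ)/def2-SVP in the gas phase, energies are told in electronic energy and a barrier is measured from the separated molecules, save where something else is named. In the calculation, going from the methyl member to the cyanomethyl member lowers the barrier in electronic energy above the separated molecules at ωB97M-V/def2-TZVP//B3LYP-D3(BJ)/def2-SVP in the gas phase by 5.2 kcal/mol, from 11.9 kcal/mol to 6.7 kcal/mol.

What do the two transition states look like? In each member the reacting atoms form a ring of five atoms. Bond orders are Wiberg bond orders in the IAO basis, at B3LYP-D3(BJ)/def2-SVP. The bond to ask about next is N9-C8, on the atom that carries the group, and then N3-C1: how far has each come in the two members? Set side by side, the two members are about the same in the mean share of their change in bond order that the two forming bonds have made, the share of its change in bond order that N3-C1 has made and the share of its change in bond order that N9-C8 has made, all at the transition state. Within one member's own pair of bonds, at the transition state of the cyanomethyl member, N3-C1 and N9-C8 are about equally far along.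

Where on the path do these saddle points stand? In the calculation, the transition state is early in both members.

How evenly do the two new bonds change in each member? Here the synchronicity at the transition state of the methyl member, 0.87, is smaller than that at the transition state of the cyanomethyl member, 0.94.

Where does each step end? The end points are the rings `CC(=O)N1C(C)=CN(C)N1C` for the methyl member and `CC(=O)N1C(CC#N)=CN(C)N1C` for the cyanomethyl member. For these two ends, the reaction energy in electronic energy between the separate, relaxed molecules of the two sides at ωB97M-V/def2-TZVP//B3LYP-D3(BJ)/def2-SVP in the gas phase for the cyanomethyl member, -68.8 kcal/mol, is lower than that for the methyl member, -64.2 kcal/mol.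

What becomes of the pair of barriers when the energies come from the method that supplied the geometries? There, the barrier in electronic energy above the separated molecules at B3LYP-D3(BJ)/def2-SVP in the gas phase for the cyanomethyl member, 0.6 kcal/mol, is lower than that for the methyl member, 5.6 kcal/mol.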